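The bonds that have to be made and broken stand in `C[S@@:9]([CH2:1][CH3:5])=[N:8]S(=O)(=O)C(F)(F)F>>[CH2:5]=[CH2:1].C[S:9][NH:8]S(=O)(=O)C(F)(F)F`: H5-N8 forms, while H5-C5 and C1-S9 break. On the left, S9 carries a methyl group, an ethyl group through C1, and N8, which in turn carries the sulfonyl group with its trifluoromethyl end. H5 is bonded to C5, the terminal carbon of that ethyl group. The products, `[CH2:5]=[CH2:1]` and `C[S:9][NH:8]S(=O)(=O)C(F)(F)F`, keep the methyl group on S9 and the sulfonyl group on N8. C1-C5 rises to a double bond and N8-S9 drops to a single bond in the same step.

The step drawn here, read from left to right, is a syn elimination of a sulfilimine over five centres, the nitrogen taking the beta hydrogen, giving an alkene and a sulfenamide.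

The saddle point and the minima on both sides were optimised at B3LYP-D3(BJ)/def2-SVP, and each other level below is a single point on those geometries. How high is the barrier to this step, and how far does the number differ from one level to the next? What energy separates the two sides of the reaction? Here the level is B3LYP-D3(BJ)/def2-SVP in the gas phase, energies are told in electronic energy and a barrier is measured from the reactant at its lowest located minimum, save where something else is named.

Two of the other levels use a different basis set, and one of those also drops the dispersion term. For the level without that term, set against B3LYP-D3(BJ)/def2-SVP, B3LYP/6-31G(d)//B3LYP-D3(BJ)/def2-SVP raises the barrier, counted from the reactant at its lowest located minimum, by 3.2 kcal/mol; both barriers are in electronic energy in the gas phase. With the term kept, set against B3LYP-D3(BJ)/def2-SVP, B3LYP-D3(BJ)/6-31G(d)//B3LYP-D3(BJ)/def2-SVP raises the barrier, counted from the reactant at its lowest located minimum, by 3.1 kcal/mol; both barriers are in electronic energy in the gas phase. Two further levels keep the basis set of the optimisation and use another functional. For the first of these, set against B3LYP-D3(BJ)/def2-SVP, PBE0-D3(BJ)/def2-SVP//B3LYP-D3(BJ)/def2-SVP raises the barrier, counted from the reactant at its lowest located minimum, by 2.3 kcal/mol; both barriers are in electronic energy in the gas phase. For the second, set against B3LYP-D3(BJ)/def2-SVP, ωB97X-D/def2-SVP//B3LYP-D3(BJ)/def2-SVP raises the barrier, counted from the reactant at its lowest located minimum, by 5.0 kcal/mol; both barriers are in electronic energy in the gas phase.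

Now the barriers themselves, in the same order of levels: with the saddle point and the minima on both sides kept as optimised at B3LYP-D3(BJ)/def2-SVP, the barrier in electronic energy above the reactant at its lowest located minimum in the gas phase comes to 24.7 kcal/mol at B3LYP-D3(BJ)/def2-SVP, 27.9 kcal/mol at B3LYP/6-31G(d), 27.8 kcal/mol at B3LYP-D3(BJ)/6-31G(d), 27.0 kcal/mol at PBE0-D3(BJ)/def2-SVP and 29.7 kcal/mol at ωB97X-D/def2-SVP.

The reaction energies come in the same order. The calculation begins with a reaction energy of 5.2 kcal/mol between the separate, relaxed molecules of the two sides, in electronic energy at B3LYP-D3(BJ)/def2-SVP in the gas phase. The two levels with the other basis set give a reaction energy of 2.8 kcal/mol between the separate, relaxed molecules of the two sides, in electronic energy at B3LYP/6-31G(d)//B3LYP-D3(BJ)/def2-SVP in the gas phase, and a reaction energy of 8.8 kcal/mol between the separate, relaxed molecules of the two sides, in electronic energy at B3LYP-D3(BJ)/6-31G(d)//B3LYP-D3(BJ)/def2-SVP in the gas phase. The two levels with another functional give a reaction energy of 10.1 kcal/mol between the separate, relaxed molecules of the two sides, in electronic energy at PBE0-D3(BJ)/def2-SVP//B3LYP-D3(BJ)/def2-SVP in the gas phase, and a reaction energy of 4.9 kcal/mol between the separate, relaxed molecules of the two sides, in electronic energy at ωB97X-D/def2-SVP//B3LYP-D3(BJ)/def2-SVP in the gas phase. Outside that comparison, ωB97M-V/def2-TZVP, which benchmarks usually find more accurate, gives this step a barrier of 37.0 kcal/mol and a reaction energy of +11.0 kcal/mol on the same geometries.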